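On seeing `Cc1c2c(c(C(N)=O)c(OC)cc2OC)oc1[CH:4]=[O:9].O=C([OH:10])[C@H]1[N:3]([C:7]2=[CH:2]COCC2)CCC1>>[C@H:4]([C@@H:2]1COCC/[C:7]1=[N+:3]1\[C@H](C([O-:10])=O)CCC1)([OH:9])c1oc2c(c(cc(OC)c2C(=O)N)OC)c1C`, the forecaster thought that the acid proton would reach the aldehyde oxygen in one step with the attack of the enamine carbon.

The drawing shows an addition of a proline enamine to an aldehyde.

In the reactants, C4 is the aldehyde carbon and carries O9 by a double bond, C2 is double-bonded to C7, C7 bears N3, and H10 sits on O10 of the carboxylic acid group. In the product, C4-C2 is a new bond, O9-H10 is a new bond, and H10-O10 is lost. C7-C2 and C4-O9 each drop to a single bond, while N3-C7 rises to a double bond. The product carries a formal positive charge on N3 and a formal negative charge on O10.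

The forecaster judged the aldehyde a rather poor electrophile. It reasoned that the methoxy-bearing benzofuran would stabilise the carbonyl group by conjugation and that this conjugation would be partly lost on addition. The forecaster thought the enamine a good donor. It expected acid activation to help greatly, but it also expected charge separation to cost something in the gas phase. The forecaster reasoned that entropy would change little between associated partners. From this balance it inferred a value for the barrier.

For the proton, the forecaster reasoned that O9 would become strongly basic as C4-C2 formed. It concluded that carbon-carbon bond formation would drive the process and that the proton would come behind it. The forecaster pictured H10 near the midpoint of a short contact between O9 and O10. It expected H10-O10 and O9-H10 to be stretched to almost equal lengths, with H10 slightly nearer O10.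

A neural network potential named OrbMol v2 produced both geometries and energies. The scale is gas-phase free energy (Grimme's treatment of low modes, 298 K, 1 atm), from the two partners' complex.

The computation gives a 15.8 kcal/mol barrier. The blind guess of 15.0 kcal/mol for the barrier ended up 0.8 kcal/mol too low. The step carries a reaction energy of 7.2 kcal/mol between the minima at either end. Just one starting arrangement and conformer of the partners was followed.

At the carbon-carbon contact the calculation gives C4-C2 measuring 1.96 Å at the transition state, and C4-C2 measuring 1.58 Å in the path's last minimum. GFN2-xTB yielded the bond orders, of Wiberg's kind. The same contact carries a C4-C2 bond order of 0.45 at the saddle, beside a C7-C2 bond order of 1.30 and an N3-C7 bond order of 1.40. The carbonyl group shows a C4-O9 bond order of 1.39.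

The proton H10 comes next. Its bond to O10 carries an H10-O10 bond order of 0.65. The lengths of this bond are H10-O10 measuring 0.99 Å at the path's start and H10-O10 measuring 1.05 Å in the transition structure. The forecast of 1.20 Å for H10-O10 turned out 0.15 Å too long.

On the carbonyl side, the saddle point shows an O9-H10 bond order of 0.19, and the product has O9-H10 measuring 1.00 Å at the end of the path. O9-H10 in the transition state, 1.44 Å, is longer than H10-O10, 1.05 Å. The blind forecast of 1.23 Å for O9-H10 at the saddle turned out 0.21 Å too short. The potential aims to copy ωB97M-V/def2-TZVPD. The energy of the saddle point was lowered by three tenths of a kcal/mol, a shift fitted to DFT on steps of this kind.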